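`C[N+:8](C)([O-:6])[CH2:9]/[CH:2]=[CH:5]/C1CC1>>C[N:8](C)[O:6][C@@H:5](C1CC1)[CH:2]=[CH2:9]`

`C[N+:8](C)([O-:6])[CH2:9]/[CH:2]=[CH:5]/c1ccccc1>>C[N:8](C)[O:6][C@H:5](c1ccccc1)[CH:2]=[CH2:9]`

The pair shown is made of two reactions of a single class: each time, from left to right as drawn, a [2,3]-Meisenheimer rearrangement of an allylic amine oxide.

The single change between the two reactions is the ring on C5: the cyclopropyl member carries a three-membered carbon ring there, the phenyl member a phenyl ring. For the rest, one reading of the drawings serves both reactions. On the left-hand side stands the amine oxide. N8 has a positive formal charge and bears two methyl groups, the negatively charged O6 and C9; C9 is joined to C2, and C2 is double-bonded to C5. On the right-hand side stands one neutral molecule, with the dimethylamino nitrogen N8 bonded to O6, O6 bonded to C5, and a vinyl group made of C2 and C9 on C5. The right-hand side has one new bond, C5-O6, which forms. C9-N8 breaks. C2-C9 rises to a double bond, and C5-C2 drops to a single bond. The formal charges on N8 and O6 are gone. The changed ring sits directly on C5 on both sides, so it stands on an atom whose bonds change: on the left that atom is the outer alkene carbon, and on the right it is a stereocentre bearing O6 and the vinyl group.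

Lower means more negative or less positive, and a lower member is named only where the two differ by more than 1.0 kcal/mol; the structures of reactants and products were optimised once, at B3LYP-D3(BJ)/def2-SVP, and both levels use them; the reaction energies compared are electronic ones, for the gas phase; a reaction energy is, for both members, the difference between the reactant and the product, each at its lowest located minimum, left-hand side subtracted from right-hand side.

For the reaction energy at B3LYP/def2-SVP the calculation returns -15.5 kcal/mol for the cyclopropyl member and -12.0 kcal/mol for the phenyl member, so that the cyclopropyl member lies 3.5 kcal/mol lower.

The cyclopropyl member's reaction energy at B3LYP-D3(BJ)/def2-SVP amounts to -14.2 kcal/mol, the phenyl member's to -12.2 kcal/mol: a difference of 2.0 kcal/mol, and the cyclopropyl member lies lower.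

The difference, the phenyl member's reaction energy less the cyclopropyl member's, is what a formal exchange would cost or give: the phenyl member's reaction forwards together with the cyclopropyl member's backwards.

Between B3LYP/def2-SVP and B3LYP-D3(BJ)/def2-SVP the shifts in reaction energy are +1.3 kcal/mol for the cyclopropyl member, -0.2 kcal/mol for the phenyl member: the difference goes from +3.5 kcal/mol to +2.0 kcal/mol, a change of 1.5 kcal/mol.

In this class, where 128 pairs of 81 reactions are counted, a pair's difference changes by a median of 0.6 kcal/mol, against 2.2 kcal/mol for a reaction energy alone, both as sizes; in eight pairs out of ten the change is 1.2 kcal/mol or less; a lower member can be named at B3LYP/def2-SVP in 86 pairs: at B3LYP-D3(BJ)/def2-SVP the same member is lower in 72, the other in none, and the call is too close in 14; this pair was itself counted for the class.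

For a pair of the class that was not counted, carry the difference at B3LYP/def2-SVP over unchanged; eight times out of ten the difference at B3LYP-D3(BJ)/def2-SVP lies within 1.2 kcal/mol of that; of the 86 ranked pairs the ranking survives in 72; a difference changes by 0.6 kcal/mol in the median, a reaction energy on its own shifts by 2.2 kcal/mol: at least twice as much; whether either level is right in itself, these counts do not say.

This pair's own difference changes by 1.5 kcal/mol between the two settings, outside the rule's 1.2 kcal/mol; at B3LYP/def2-SVP as at B3LYP-D3(BJ)/def2-SVP, the lower reaction energy belongs to the cyclopropyl member.

How often such an estimate holds was counted on some computed cases of the class; for further cases it may hold less often.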